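What could the forecaster see, and what not? It saw the drawn reaction `C=[CH:6][C:3](=O)[NH:1][NH:5]N>>C=[CH:6][N:1]=[C:3]=O.N[NH2:5]`, the list of bonds that change, and the method to be used. It saw no geometry of the saddle point and no energy.

What do the structures say? The reactant `C=[CH:6][C:3](=O)[NH:1][NH:5]N` has a carbonyl carbon, C3, that bears a vinyl group through C6 and an amide nitrogen, N1. N1 carries the hydrogen H1 and is bonded to N5, which in turn bears a terminal amino group. On the product side stand two molecules, `C=[CH:6][N:1]=[C:3]=O` and `N[NH2:5]`. Between these pictures N1-N5 breaks, N1-H1 breaks and N5-H1 forms, which gives the second product. C3-C6 breaks and N1-C6 forms, which places the vinyl carbon on nitrogen. Five bonds form or break in a single step.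

How high did the forecaster think the barrier would be? The forecaster reasoned that so many bonds changing at once would make the transition state demanding. It thought that the pi electrons of the vinyl group could bridge C3 and N1 and so help the migration. Against that, the forecaster judged the departing nitrogen to be a poor leaving group. It reasoned that a hydrogen shift between two directly bonded nitrogens would force a three-membered arrangement around H1. From this balance the forecaster inferred its figure for the barrier.

What did it think of the two breaking bonds at N1? The forecaster argued that cleavage of N1-N5 should be well on, since it thought that this cleavage drives the migration. The hydrogen transfer was expected to be under way but less advanced, with H1 expected to be roughly shared between N1 and N5.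

Where did it place the transition state? The forecaster pictured bond breaking as advanced and the new bonds as partial, and it concluded that the transition state should be central.

Whose numbers come next?

The saddle point and the energies are the RGD1 data set's: electronic energies at B3LYP-D3/TZVP in the gas phase, each side as the set optimised it, each molecule on its own. The set assigned the saddle point to this reaction with a trained classifier and reports no path followed from it at a DFT level. Bond orders (Wiberg, IAO basis) and IAO charges are ours, at B3LYP-D3(BJ)/def2-SVP on the set's geometries.

What does the saddle point look like? The calculation gives lengths of 1.08 Å for N5-H1 and 2.04 Å for N1-C6 and 1.51 Å for N1-H1 and 1.57 Å for C3-C6 and 2.41 Å for N1-N5 at the transition state.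

How strong are the bonds around the hydrogen and the two nitrogens there? The calculation gives a bond order of 0.20 for N1-H1, a bond order of 0.71 for N5-H1 and a bond order of 0.28 for N1-N5. As shares of the change: N1-H1 has made 78% of its change in bond order, and N5-H1 has made 76% of its change in bond order. For the nitrogen-nitrogen bond, N1-N5 has made 72% of its change in bond order. By this measure, the guess that the hydrogen transfer would lag behind N1-N5 cleavage does not hold, and H1 lies further towards N5 than forecast.

And the migration of the vinyl carbon? Here the bond order of C3-C6 at the transition state, 0.75, is larger than that of N1-N5, 0.28. On the new bond to nitrogen: the bond order of N1-C6 at the transition state, 0.26, is smaller than that of N5-H1, 0.71. In shares, C3-C6 has made 24% of its change in bond order at the transition state, and N1-C6 has made 23% of its change in bond order. On the pair that makes up the migration: C3-C6 and N1-C6 are about equally far along at the transition state. Set against the departure of the leaving group: at the transition state, N1-N5 is further along than C3-C6. Over all five bonds, on average the several forming and breaking bonds stand at 55% of their change in bond order at the transition state.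

What about the bond from N1 to the carbonyl carbon? The calculation gives a bond order of 1.56 for N1-C3.

How is the charge spread? The calculation puts -0.34 e on N1, -0.34 e on N5 and 0.24 e on H1.

What are the energies? The calculation gives a barrier above the reactant that comes to 55.4 kcal/mol. The balance between the two sides is a -9.0 kcal/mol reaction energy. For the way back it gives a reverse barrier above the separate products that comes to 64.4 kcal/mol.

What became of each item of the forecast? On the position of the saddle point: the blind forecast that the transition state would be central holds: the saddle point is central. On the nitrogen-nitrogen distance: the blind forecast of 2.00 Å for N1-N5 at the transition state came out 0.41 Å too short. On the bond from N1 to the hydrogen: the forecast of 1.27 Å for N1-H1 came out 0.24 Å too short. On the height: the blind forecast of 40.0 kcal/mol for the barrier came out 15.4 kcal/mol too low.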